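`N#CC[C:8]#[N+:2][S-:4].c1csc([CH:5]=[O:6])c1`

A cyanomethyl group sits on C8 and a thiophene ring on C5, the aldehyde carbon, in the reaction as drawn: `N#CC[C:8]#[N+:2][S-:4].c1csc([CH:5]=[O:6])c1>>N#CC[C:8]1=[N:2][S:4][O:6][C@@H:5]1c1cccs1`. The step drawn here, read from left to right, is a 1,3-dipolar cycloaddition of a nitrile sulfide to a carbonyl group. This way round is one of two ways in which these two partners could add; calculation alone does not settle which way such partners take in an experiment. On the left stand two molecules. One is the nitrile sulfide, with a triple bond between C8 and N2, a formal positive charge on N2 and a formal negative charge on S4. Its carbon end C8 and its sulfur end S4 are the atoms of this molecule that take up new bonds. The other is the thiophene aldehyde, with a double bond between C5 and O6, and both of these atoms take up a new bond as well. On the right stands one molecule, with a five-membered ring running through C8, N2, S4, O6 and C5. C8-C5 forms, carbon to carbon, and S4-O6 forms, sulfur to oxygen: these are the two new bonds. Nothing breaks outright. The link between C8 and N2 is drawn double on the right, and C5-O6 drops to a single bond. The formal charges on N2 and S4 are gone as well, and the product is drawn neutral at every atom. C5 is a stereocentre on the right, drawn as one configuration. The geometries, the harmonic frequencies and the energies all come from one level, B3LYP-D3(BJ)/def2-SVP in the gas phase; a reaction energy here is the product side's energy less the reactant side's, taken between the separate, relaxed molecules of the two sides; in this class two molecules become one. This step's reaction energy: -16.2 kcal/mol in electronic energy, -13.3 kcal/mol with zero-point energy; the correction is +2.9 kcal/mol. Every vibration keeps some energy even at absolute zero, its zero-point energy; where two molecules join, part of their translation and rotation turns into new vibrations, which add to the product side's zero-point energy. For the 22,029 computed steps of whatever class in which two molecules become one, the largest with 28 non-hydrogen atoms, the corrections centre on a median of +4.5 kcal/mol, with four in five between +3.4 kcal/mol and +5.6 kcal/mol; for a step whose class is not counted, that gives: electronic reaction energy plus 4.5 kcal/mol, margin 1.1 kcal/mol. That count is mostly of cycloadditions, though, and a whole class of any kind can lie outside its margin. +3.7 kcal/mol is the median correction of 63 counted steps of this one class; four in five of them lie from +3.1 kcal/mol to +4.6 kcal/mol; this step lies under that range. The finer rule puts the reaction energy with zero-point energy of a further step of the class at its electronic reaction energy plus 3.7 kcal/mol, margin 0.9 kcal/mol, that range's farthest reach from its median; the margins told here describe the correction's spread, not the reaction energy's accuracy. On this step the coarser rule gives -11.7 kcal/mol against -13.3 kcal/mol computed: 1.6 kcal/mol apart, outside the coarser rule's margin of 1.1 kcal/mol. The class's rule yields -16.2 kcal/mol plus 3.7 kcal/mol, that is -12.5 kcal/mol, and leaves 0.8 kcal/mol to the computed -13.3 kcal/mol: inside the class's margin of 0.9 kcal/mol; of the two the class's rule lands nearer; since the class's margin is the longer side of the class's range, a step beyond the end nearer the median can still lie inside that margin. B3LYP-D3(BJ)/def2-SVP puts this step's electronic reaction energy too high: on the same geometries ωB97M-V/def2-TZVP gives -28.4 kcal/mol.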